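Which bonds change in the step `c12n(c(nc1cccc2)N)-c1[c:6](cc(cc1)N)[O-:5].c1c(ccc(c1)[CH2:8][Br:4])F>>n1(-c2[c:6]([O:5][CH2:8]c3ccc(F)cc3)cc(N)cc2)c(nc2ccccc21)N.[Br-:4]`, what does its transition state look like, and how high is its barrier?

O5 carries the formal negative charge of the substrate and sits on C6, a ring carbon. On one side, the neighbouring ring carbon bears a nitrogen atom. That nitrogen belongs to a five-membered ring fused to a benzene ring, and the carbon between the two nitrogens of that ring carries an amino group. On the other side of C6, two atoms along the ring, stands a second amino group. In the fluorobenzyl bromide, C8 is a methylene carbon that holds Br4 and a benzene ring with fluorine para to C8.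

The change drawn is a substitution of halide by an aryloxide.

In the product O5 is bonded to C8, and Br4 stands alone as bromide, bearing the negative charge. O5-C8 forms and C8-Br4 breaks. C6-O5 is drawn as a single bond on both sides.

How long are the two reacting bonds at the saddle point, and what angle do O5, C8 and Br4 make there? As reference lengths, the computation gives a C8-Br4 length of 1.98 Å at the reactant end and O5-C8 measuring 1.44 Å at the product end. The two reacting bonds come out at 2.07 Å for O5-C8 and 2.46 Å for C8-Br4 at the saddle point. The geometry at C8 has O5-C8-Br4 at 167° at the transition state.

What are the bond orders in this structure, and which partner gives electrons? Charges and Wiberg bond orders are those of GFN2-xTB. The two reacting bonds show an O5-C8 bond order of 0.31 in the transition structure and a C8-Br4 bond order of 0.47. The bond to the ring carbon shows a C6-O5 bond order of 1.29. As for the electrons, the substrate has given up charge at the saddle point, and the fluorobenzyl bromide has taken up charge at the saddle point.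

How large is the barrier? The measure is gas-phase electronic energy, from the two partners' complex, save where noted. OrbMol v2 (a neural network potential) gave both energies and geometries. For this step the calculation gives a 15.6 kcal/mol barrier. A single starting conformer lies behind the barrier. The potential approximates ωB97M-V/def2-TZVPD.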